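I look at the drawing first: `CC(C)(C)[C:8]#[N+:9][CH2-:3].CC[C:1]#[CH:5]>>CC[C:1]1=[CH:5][CH2:3][N:9]=[C:8]1C(C)(C)C`. C8 carries a tert-butyl group, and N9 stands between C8 and the methylene end C3. C3 holds the negative formal charge and N9 the positive one. On the other partner, C1 carries an ethyl group and C5 is the terminal carbon with its hydrogen.

The step drawn here, read from left to right, is a 1,3-dipolar cycloaddition of a nitrile ylide to an alkyne.

Two bonds form: C8-C1 and C3-C5. C1-C5 and C8-N9 are each drawn triple on the left and double on the right. The ring of the drawn product has five atoms: C1, C5, C3, N9 and C8.

The saddle point and the minima on both sides were optimised at B3LYP-D3(BJ)/def2-SVP. Every other level here is a single point on those geometries. I have three questions. How high is the barrier at the level of the geometry? What does each other level give for this saddle point? How far does each value lie from the first one?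

What follows is electronic energy at B3LYP-D3(BJ)/def2-SVP in the gas phase, with each barrier counted from the separated molecules, wherever nothing else is named. I begin with the computed value, a barrier that comes to 6.0 kcal/mol above the separated molecules, in electronic energy at B3LYP-D3(BJ)/def2-SVP in the gas phase.

Now I take the levels in the order of their names, one functional after another, one basis set after another. The first single point brings a barrier that comes to 4.2 kcal/mol above the separated molecules, in electronic energy at B3LYP-D3(BJ)/6-31G(d)//B3LYP-D3(BJ)/def2-SVP in the gas phase. Then I turn to the second functional and take its three basis sets in turn. Its first basis set brings a barrier that comes to 6.8 kcal/mol above the separated molecules, in electronic energy at M06-2X/6-31G(d)//B3LYP-D3(BJ)/def2-SVP in the gas phase. Its second brings a barrier that comes to 8.4 kcal/mol above the separated molecules, in electronic energy at M06-2X/6-311+G(d,p)//B3LYP-D3(BJ)/def2-SVP in the gas phase. Its third brings a barrier that comes to 9.3 kcal/mol above the separated molecules, in electronic energy at M06-2X/def2-TZVP//B3LYP-D3(BJ)/def2-SVP in the gas phase.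

What about the two ends of the step? I keep the same order. The calculation starts with a -90.6 kcal/mol reaction energy between the separate, relaxed molecules of the two sides, in electronic energy at B3LYP-D3(BJ)/def2-SVP in the gas phase. The first single point brings a -94.1 kcal/mol reaction energy between the separate, relaxed molecules of the two sides, in electronic energy at B3LYP-D3(BJ)/6-31G(d)//B3LYP-D3(BJ)/def2-SVP in the gas phase. Next comes a -97.1 kcal/mol reaction energy between the separate, relaxed molecules of the two sides, in electronic energy at M06-2X/6-31G(d)//B3LYP-D3(BJ)/def2-SVP in the gas phase. After that I have a -90.4 kcal/mol reaction energy between the separate, relaxed molecules of the two sides, in electronic energy at M06-2X/6-311+G(d,p)//B3LYP-D3(BJ)/def2-SVP in the gas phase. The last entry is a -88.7 kcal/mol reaction energy between the separate, relaxed molecules of the two sides, in electronic energy at M06-2X/def2-TZVP//B3LYP-D3(BJ)/def2-SVP in the gas phase.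

Now the third question, level by level, in the same order. I start with the first single point: from B3LYP-D3(BJ)/def2-SVP to B3LYP-D3(BJ)/6-31G(d)//B3LYP-D3(BJ)/def2-SVP the barrier, counted from the separated molecules, falls by 1.8 kcal/mol; both barriers are in electronic energy in the gas phase. On to the second functional: from B3LYP-D3(BJ)/def2-SVP to M06-2X/6-31G(d)//B3LYP-D3(BJ)/def2-SVP the barrier, counted from the separated molecules, moves by 0.8 kcal/mol: the two values count as about the same; both barriers are in electronic energy in the gas phase. Its second basis set comes next: from B3LYP-D3(BJ)/def2-SVP to M06-2X/6-311+G(d,p)//B3LYP-D3(BJ)/def2-SVP the barrier, counted from the separated molecules, rises by 2.4 kcal/mol; both barriers are in electronic energy in the gas phase. I finish with its third: from B3LYP-D3(BJ)/def2-SVP to M06-2X/def2-TZVP//B3LYP-D3(BJ)/def2-SVP the barrier, counted from the separated molecules, rises by 3.3 kcal/mol; both barriers are in electronic energy in the gas phase.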